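Start with what sits on the reacting atoms in `C[CH2:5]C.N/[N:8]=[CH:3]/N>>C[CH:5](C)[C@@H:3](N)[NH:8]N`. C5 is the middle carbon of propane: it carries two methyl groups and H5. C3 carries a hydrogen and an amino group, and a double bond joins it to N8, which carries an amino group of its own. What has to happen to these atoms? C5-H5 breaks, H5-N8 forms as a new bond, C5-C3 forms as a new bond, and C3-N8 drops to a single bond. The reacting atoms form a ring of four atoms at the transition state.

What would you expect from the structures alone? The forecaster reasoned that propane would be a poor hydrogen donor, its C5-H5 bond strong and unpolarised. It argued that a four-centre event with no lone pair or allylic unit to relay the hydrogen would be thermally forbidden. It concluded that the barrier would carry the full cost of an unactivated alkane. The forecaster thought the two amino groups would make N8 basic and C3 less electrophilic. H5 should therefore pass to N8 first as a proton-like transfer, and C5-C3 should form well after it. The saddle point should sit late, since C5-H5 would have to be nearly broken before the new carbon-carbon bond paid anything back. The path should run in two stages, with the hydrogen moving first and the carbon pair closing in a distinct later phase.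

Now to the calculation. The level is B3LYP-D3(BJ)/def2-SVP in the gas phase and the energies are given in electronic energy, unless something else is named; a barrier is counted from the complex of the two partners. The bond orders are of Wiberg's kind, in the IAO basis.

Keep your eye on C5, H5 and N8: at 2% of the stretch of the path in which the bonds change the electronic energy at B3LYP-D3(BJ)/def2-SVP in the gas phase is 43.6 kcal/mol above the complex of the two partners, with C5-C3 at 2.43 Å (bond order 0.01), H5-N8 at 1.74 Å (0.03), C5-H5 at 1.06 Å (0.83). Where does the transition state lie? The transition state comes at 28% of the stretch of the path in which the bonds change. How high is it? Here the calculation gives a barrier of 87.9 kcal/mol in electronic energy above the complex of the two partners at ωB97M-V/def2-TZVP//B3LYP-D3(BJ)/def2-SVP in the gas phase. Beside it stands a barrier of 86.7 kcal/mol in electronic energy above the complex of the two partners at B3LYP-D3(BJ)/def2-SVP in the gas phase. The blind forecast of 58.0 kcal/mol for the barrier in electronic energy above the complex of the two partners at B3LYP-D3(BJ)/def2-SVP in the gas phase was 28.7 kcal/mol too low.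

And C5-C3 at that point? At the transition state, C5-H5 is further along than C5-C3, and at the transition state, C5-C3 is less advanced than H5-N8. The blind forecast that the transition state would be late does not hold: the three forming and breaking bonds have made 48% of their change in bond order at the transition state, on average: by that measure (under 40% early, over 60% late) it is central; where it lies on the way, in per cent of the stretch, is another measure.

Where does each of the three bonds reach its midpoint? C5-H5 is half changed at 22% of the stretch of the path in which the bonds change, H5-N8 is half changed at 29% of that stretch, and C5-C3 is half changed at 39% of that stretch. As to the sequence, the blind forecast that H5-N8 would change before C5-C3 along the path has the numbers leaning in its favour: they put H5-N8 ahead, though not by enough on every measure for a firm call. The forecast that the path would run in two stages does not hold: along the path the bonds change in one stage.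

Now return to C5, H5 and N8: at 74% of the stretch of the path in which the bonds change the electronic energy at B3LYP-D3(BJ)/def2-SVP in the gas phase is 46.1 kcal/mol above the complex of the two partners, with C5-C3 at 2.17 Å (bond order 0.72), H5-N8 at 1.01 Å (0.91), C5-H5 at 2.26 Å (0.00). At 74% of that stretch the path is not yet at its end: the energy there lies 47.6 kcal/mol above the minimum at the product end of the path. The whole path has a reaction energy in electronic energy between the minima at the two ends of the path at B3LYP-D3(BJ)/def2-SVP in the gas phase that comes to -1.5 kcal/mol.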